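`COC(=O)[N-:6]/[N+:1](C)=[N:3]/C.CS[C:9]#[C:2]C`

N3-C2 forms and N6-C9 forms; those are the new bonds, and as drawn no bond breaks. N3-N1 drops to a single bond and C2-C9 drops to a double bond.

Now what sits where, starting with the nitrogen partner, `COC(=O)[N-:6]/[N+:1](C)=[N:3]/C`. It is an open chain of three nitrogens. N1 stands in the middle, carries a methyl group and the formal positive charge, and has its double bond to N3. N3 carries a second methyl group. N6 is the other end of the chain: it holds the formal negative charge and a methoxycarbonyl group, attached through the carbonyl carbon.

The other partner is `CS[C:9]#[C:2]C`, a carbon-carbon triple bond between C9 and C2 with one group on each end. C9 carries a methylthio group, attached through sulfur. C2 carries a methyl group. Neither of the two carbons has a hydrogen on it.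

The product is `COC(=O)[N:6]1[N:1](C)[N:3](C)[C:2](C)=[C:9]1SC`. It has a five-membered ring of three nitrogens and two carbons. Going round the ring, the atoms run N6, N1, N3, C2, C9 and back to N6. Every group stays on the atom it started on: the methoxycarbonyl group on N6, methyl groups on N1, N3 and C2, the methylthio group on C9. The ring double bond lies between the two carbons, and the formal charges of the chain are gone, with each ring nitrogen now carrying three single bonds. Around the ring, the methylthio-bearing carbon C9 is the neighbour of N6, and the methyl-bearing carbon C2 is the neighbour of N3.

As drawn, this reaction is a 1,3-dipolar cycloaddition of an azimine to an alkyne; a card of that class is counted over 36 such reactions that we have computed ourselves, each with a path that joins its two ends; all of them pair an azimine with an internal alkyne or ethyne; this reaction, of which the same holds, is not among them. A barrier counts from the separated molecules; all energies are electronic, at ωB97M-V/def2-TZVP//B3LYP-D3(BJ)/def2-SVP in the gas phase. Eight of ten barriers of the card lie between 8.0 kcal/mol and 21.5 kcal/mol; the median, 13.7 kcal/mol, is the estimate for this reaction. How far such an estimate carries, the members show: left out in turn and given the median of the others, they are missed by 3.5 kcal/mol on the mean; for 53% of them the estimate lies within two kcal/mol. This reaction's barrier from the calculation itself is 12.8 kcal/mol. This barrier lies inside the span in which eight of ten of the card's barriers lie. The estimate came out 0.9 kcal/mol too high, a miss smaller than the card's mean error of 3.5 kcal/mol. At the saddle point, N3-C2: between 2.08 Å and 2.20 Å in eight of ten of the card's reactions, 2.16 Å in their median, which is the estimate, 2.11 Å in the calculation, 0.05 Å apart; N6-C9: between 2.12 Å and 2.22 Å in eight of ten of the card's reactions, 2.19 Å in their median, which is the estimate, 2.32 Å in the calculation, 0.13 Å apart. The estimate has the two forming bonds equally long to within 0.03 Å; in the calculation N6-C9 is the longer. As judged by how far its bonds have changed, the saddle point is early.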